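Along what path does the step `C[C:6](=O)[O:9]/[CH:1]=[CH:4]\[C:8](c1ccc(F)cc1)=[O:3]>>C[C:6](=O)[O:3]/[C:8](c1ccc(F)cc1)=[CH:4]\[CH:1]=[O:9]` run, and how high is its barrier?

C6 is the carbon of an acetyl group: it carries a methyl group and a carbonyl oxygen, and in the reactant it is bonded to O9. O9 sits on C1, which carries one hydrogen and is double-bonded to C4. C4 is joined to C8, and C8 carries the ketone oxygen O3 and a fluorophenyl ring. O3-C6 forms and O9-C6 breaks. In the drawn structures C8-C4 rises to a double bond, C1-O9 rises to a double bond, O3-C8 drops to a single bond and C4-C1 drops to a single bond.

The step drawn here, read from left to right, is a 1,5-shift of an acyl group between the two oxygens of an enol ester of a 1,3-dicarbonyl compound.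

From these structures one would expect O3 to attack C6 and O9 to depart. The forecaster reasoned that addition to an ester carbon comes before loss of the leaving group, so that O3-C6 should develop before O9-C6 stretches much. The forecaster judged reactant and product to be comparable enol esters of similar stability, so it expected a central transition state. It reasoned that no intermediate would survive as a true minimum, and it expected a path in one stage through a single saddle. The forecaster argued that a ketone oxygen would be a weak nucleophile toward the acetyl carbon, and it expected this to push the barrier up.

In the calculation, unless something else is named, an energy here is an electronic energy at B3LYP-D3(BJ)/def2-SVP in the gas phase, and a barrier is counted from the minimum at the reactant end of the path. For the bonds, the bond orders are of Wiberg's kind, in the IAO basis and the charges are IAO charges.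

How many stages does the path have? The blind forecast that the path would run in one stage holds: the path runs in one stage.

Where does the transition state lie? The transition state comes at 54% of the stretch of the path in which the bonds change. The bonds to look at there are O3-C6 and O9-C6: at 54% of the stretch of the path in which the bonds change the electronic energy at B3LYP-D3(BJ)/def2-SVP in the gas phase is 12.1 kcal/mol above the minimum at the reactant end of the path, with O3-C6 at 1.76 Å (bond order 0.46), O9-C6 at 1.77 Å (0.45). The blind forecast that the transition state would be central holds: judged by how far the bond changes have come, the transition state is central.

The climb to that saddle is a barrier in electronic energy above the minimum at the reactant end of the path at B3LYP-D3(BJ)/def2-SVP in the gas phase that comes to 12.1 kcal/mol. Right beside it stands a barrier in electronic energy above the minimum at the reactant end of the path at ωB97M-V/def2-TZVP//B3LYP-D3(BJ)/def2-SVP in the gas phase that comes to 14.6 kcal/mol. For the height of that climb, the blind forecast of 29.0 kcal/mol for the barrier in electronic energy above the minimum at the reactant end of the path at B3LYP-D3(BJ)/def2-SVP in the gas phase lies 16.9 kcal/mol over the calculated value.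

Do the two bonds change together or one after the other? O3-C6 is half changed at 55% of the stretch of the path in which the bonds change, and O9-C6 is half changed at 52% of that stretch. As to the sequence of the two, the blind forecast that O3-C6 would change before O9-C6 along the path stays open: the calculation does not settle it.

Now O9-C6 is the bond to look at, with O3-C6 beside it: at 97% of the stretch of the path in which the bonds change the electronic energy at B3LYP-D3(BJ)/def2-SVP in the gas phase is 2.4 kcal/mol above the minimum at the reactant end of the path, with O3-C6 at 1.43 Å (bond order 0.88), O9-C6 at 2.38 Å (0.06). At 97% of that stretch the path is not yet at its end: the energy there lies 2.2 kcal/mol above the minimum at the product end of the path. The calculation gives a reaction energy of 0.2 kcal/mol in electronic energy between the minima at the two ends of the path at B3LYP-D3(BJ)/def2-SVP in the gas phase.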